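Which bonds are made and broken between the named atoms of `CC(=O)N[CH2:8][CH2:2][Se@@:3](C)=[O:9]>>CC(=O)N[CH:8]=[CH2:2].C[Se:3][OH:9]`? As drawn, from left to right, this step is a selenoxide syn elimination.

One bond forms, H8-O9, and two break, H8-C8 and C2-Se3. H8 passes from C8 to O9. C8-C2 rises to a double bond.

What stands on the left? The reactant has Se3 as a stereocentre as drawn, carrying a methyl group, C2 and a doubly bonded O9. C2 is a methylene group joined to C8, and C8 bears the nitrogen of an acetamide, H8 and one further hydrogen.

What stands on the right? One product is the acetamide with a vinyl group on its nitrogen, where C8 is the carbon joined to nitrogen and C2 the methylene end. The other has Se3 singly bonded to the methyl group and to O9, and O9 bears the former H8.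

A solvent model enters by single points alone, on the geometries optimised in the gas phase; every barrier is taken from the reactant at its lowest located minimum; the barriers told here are electronic energies, all at B3LYP-D3(BJ)/def2-SVP. From the gas phase to a conductor-like polarizable continuum model of acetonitrile this step's barrier goes from 22.0 kcal/mol to 23.6 kcal/mol: the change of medium shifts the barrier by +1.6 kcal/mol. Among the steps counted for the class, 134 in all, the shift of the barrier has +2.1 kcal/mol as its median and +0.8 kcal/mol to +3.0 kcal/mol as the span of eight in ten; this step is one of the counted; it lies within that span. Should a further step of the class come up, the barrier in the conductor-like model of acetonitrile is estimated as the one in the gas phase plus 2.1 kcal/mol, plus or minus 1.3 kcal/mol (so far does the span reach from its median); the margin is as wide as the shift scatters in the class and says nothing of a model's accuracy; the margin of this class is larger than half of its median shift (1.3 kcal/mol against 2.1 kcal/mol): in eight of ten counted steps the barrier shifts the same way, by +0.8 kcal/mol at one end and +3.0 kcal/mol at the other. On the present step 22.0 kcal/mol plus 2.1 kcal/mol comes out at 24.1 kcal/mol, beside 23.6 kcal/mol computed in the conductor-like model of acetonitrile, so that 0.5 kcal/mol lies between the two, inside the margin; without the 2.1 kcal/mol of the rule the gap is 1.6 kcal/mol. This step's gas-phase barrier is better taken from ωB97M-V/def2-TZVP, which on the same geometries gives 30.0 kcal/mol.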